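Let us begin with what the forecaster had on the board and what it lacked. It had the two drawn structures, `C/C=C\[NH:5][O:1][CH3:7]` and `C/C=C\[N@@H+:5]([O-:1])[CH3:7]`, the list of bonds that change, the method and the medium. It had no energy, no distance and no bond order from any optimisation.

What do the drawings alone tell us? The methyl carbon C7 sits on O1 in the reactant, and O1 is bonded to N5. In the product C7 sits on N5, which now carries a formal positive charge, and O1 carries a formal negative one. C7-O1 breaks and C7-N5 forms. N5 and O1 are neighbours, so the methyl group moves from one atom to the atom next door. N5 also carries the propenyl group and one hydrogen on both sides of the arrow.

Now the reasoning. The forecaster reasoned that a product with separated formal charges should lie above the neutral reactant when nothing surrounds it. It reasoned that the transition state would therefore be late. The forecaster pictured the lone pair on nitrogen as the nucleophile that pushes oxygen off the methyl carbon. It thought that the neighbouring double bond would share that lone pair and so would make the climb harder. The forecaster judged the oxygen to be a poor leaving group here. It reasoned that the methyl carbon would have to meet nitrogen from the same side from which it leaves oxygen, and that this arrangement should be costly. For the geometry, the forecaster pictured a carbon bridging the two heteroatoms, and it expected both partial bonds to be stretched to about the same length.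

We turn to the optimised saddle point, and we start with distances. The breaking bond starts from a C7-O1 distance of 1.42 Å at the reactant end of the path, and the bridge then shows a C7-O1 distance of 1.89 Å at the transition state. For this bond, the forecast of 1.95 Å for C7-O1 came out 0.06 Å too long, which counts as a hit. On the nitrogen side the methyl carbon stands at a C7-N5 distance of 1.79 Å, on its way to a C7-N5 distance of 1.51 Å at the product end of the path. The blind forecast of 2.00 Å for C7-N5 at the transition state came out 0.21 Å too long.

How far have the two bonds come at that point? A word on definitions: by bond order is meant the Wiberg bond order in the IAO basis, by charge the IAO charge, at B3LYP-D3(BJ)/def2-SVP. The calculation finds C7-N5 with a bond order of 0.51 at the transition state and C7-O1 with a bond order of 0.39. Expressed as progress, the two forming and breaking bonds have made 60% of their change in bond order on average. As for the course of the path, along the path the bonds change in one stage. Regarding the place of the saddle point between the two ends: the blind forecast that the transition state would be late does not hold: the transition state is central.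

The charges can be followed atom by atom. Oxygen goes from -0.31 e on O1 at the reactant end of the path to -0.55 e on O1 at the transition state. Nitrogen goes from -0.19 e on N5 at the reactant end of the path to -0.04 e on N5 at the transition state.

What remains is the height of all this. Our convention: what follows is electronic energy at M06-2X/def2-TZVP on geometries from B3LYP-D3(BJ)/def2-SVP in the gas phase wherever nothing else is named, with each barrier counted from the minimum at the reactant end of the path. Between the two minima we have a reaction energy of 17.5 kcal/mol in electronic energy between the minima at the two ends of the path at M06-2X/def2-TZVP//B3LYP-D3(BJ)/def2-SVP in the gas phase. Two other functionals give us a cross-check on the climb. One of them yields a barrier of 76.0 kcal/mol in electronic energy above the minimum at the reactant end of the path at B3LYP-D3(BJ)/def2-SVP in the gas phase. The other yields a barrier of 74.9 kcal/mol in electronic energy above the minimum at the reactant end of the path at ωB97M-V/def2-TZVP//B3LYP-D3(BJ)/def2-SVP in the gas phase. The value we carry forward is a barrier of 77.1 kcal/mol in electronic energy above the minimum at the reactant end of the path at M06-2X/def2-TZVP//B3LYP-D3(BJ)/def2-SVP in the gas phase. Against that number, the blind forecast of 57.0 kcal/mol for the barrier in electronic energy above the minimum at the reactant end of the path at M06-2X/def2-TZVP//B3LYP-D3(BJ)/def2-SVP in the gas phase came out 20.1 kcal/mol too low.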